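Which groups sit on the reacting atoms of `C1CC[CH2:9][C:8](C2CC2)([N+:6](=[O:4])[O-:7])C1>>[O:4]=[N:6][OH:7].C1CC[CH:9]=[C:8](C2CC2)C1`? C8 belongs to a six-membered carbon ring. It bears a nitro group through N6 and a cyclopropyl group, and it carries no hydrogen. Its ring neighbour C9 is a methylene carbon, and H9 is one of its two hydrogens. Within the nitro group, N6 has a formal positive charge, a double bond to O4 and a single bond to O7, which has a formal negative charge.

The step drawn here, read from left to right, is a five-centre loss of nitrous acid from a nitroalkane.

Which bonds change? H9 passes from C9 to O7: H9-C9 breaks, and H9-O7 forms. C8-N6 breaks in the same step, and C9-C8 rises to a double bond.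

What do the products bear? In the alkene `[CH:9]1=[C:8](C2CC2)CCCC1`, C8 holds the cyclopropyl group at the new double bond, and C9 holds one hydrogen. The other product, `[O:4]=[N:6][OH:7]`, is uncharged nitrous acid, with the former H9 on O7.

On geometries from B3LYP-D3(BJ)/def2-SVP throughout: electronic energies in the gas phase, with barriers from the reactant at its lowest located minimum. From B3LYP/def2-SVP to B3LYP-D3(BJ)/def2-SVP this step's barrier goes from 41.7 kcal/mol to 42.6 kcal/mol: by +0.9 kcal/mol. Computed alike, 94 steps of its class show a median move of +0.4 kcal/mol; between -0.3 kcal/mol and +1.1 kcal/mol fall eight of ten moves: this step lies inside that span. A small median move, +0.4 kcal/mol: the allowance is what to mind; take what B3LYP/def2-SVP gives for the barrier of a next step computed alike, add the class's median, and the result estimates the B3LYP-D3(BJ)/def2-SVP barrier within an allowance of 0.7 kcal/mol: the sum lay that near in eight of ten or more of the steps counted. This step's own two misses: 0.9 kcal/mol with nothing added, 0.5 kcal/mol with the median added (42.1 kcal/mol against 42.6 kcal/mol); the second is within the allowance. The 94 steps counted do not include this step.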